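The bonds to be made and broken stand in `CC(C)(C)c1ccc[c:2]([N:7]=[N+:1]=[N-:5])[n:3]1>>CC(C)(C)c1ccc[c:2]2[n:7][n:1][n:5][n:3]12`: N3-N5 has to be made, and no bond has to be broken outright. The azide chain N7, N1, N5 stands on C2, and C2 is bonded to the ring nitrogen N3, so the chain's end atom N5 can reach back to N3 and a ring closes through C2, N7, N1, N5 and N3. The new ring, as drawn in the product, has five members. Along the way C2-N7 gains double-bond character, and N1-N7 and N1-N5 lose double-bond character. As drawn, from left to right, this step is an azide-tetrazole ring closure.

What has to be known next? How high is the saddle point between the two ends? From which zero is that height counted? Does the height survive a change of method on the same structures, or a change of medium? And where does the step end, relative to its start?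

The terms come before any height: here the level is ωB97M-V/def2-TZVP//B3LYP-D3(BJ)/def2-SVP in the gas phase, energies are told in electronic energy and a barrier is measured from the reactant at its lowest located minimum, save where something else is named. With those terms fixed, the calculation finds a 19.1 kcal/mol barrier in electronic energy above the reactant at its lowest located minimum at ωB97M-V/def2-TZVP//B3LYP-D3(BJ)/def2-SVP in the gas phase. A second starting point remains to be checked, the end of the path itself, and there the computed value is a 19.1 kcal/mol barrier in electronic energy above the minimum at the reactant end of the path at ωB97M-V/def2-TZVP//B3LYP-D3(BJ)/def2-SVP in the gas phase.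

Now the method, on structures left as they are. Side by side, with the saddle point and the minima on both sides kept as optimised at B3LYP-D3(BJ)/def2-SVP, the barrier in electronic energy above the reactant at its lowest located minimum in the gas phase comes to 19.4 kcal/mol at B3LYP-D3(BJ)/def2-SVP, 16.5 kcal/mol at B3LYP-D3(BJ)/6-31G(d), 19.6 kcal/mol at ωB97X-D/6-311+G(d,p), 20.7 kcal/mol at ωB97X-D/def2-TZVP and 19.1 kcal/mol at ωB97M-V/def2-TZVP. Each change is then set against the method that produced the geometries. Swap the basis set alone, and in electronic energy in the gas phase, the change from B3LYP-D3(BJ)/def2-SVP to B3LYP-D3(BJ)/6-31G(d)//B3LYP-D3(BJ)/def2-SVP lowers the barrier, counted from the reactant at its lowest located minimum, by 2.9 kcal/mol. Swap functional and basis set, and in electronic energy in the gas phase, the change from B3LYP-D3(BJ)/def2-SVP to ωB97X-D/6-311+G(d,p)//B3LYP-D3(BJ)/def2-SVP moves the barrier, counted from the reactant at its lowest located minimum, by 0.2 kcal/mol: the two values count as about the same. The same swap with the other basis set is the remaining entry: in electronic energy in the gas phase, the change from B3LYP-D3(BJ)/def2-SVP to ωB97X-D/def2-TZVP//B3LYP-D3(BJ)/def2-SVP raises the barrier, counted from the reactant at its lowest located minimum, by 1.3 kcal/mol.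

What of the medium? Going from the gas phase to a conductor-like polarizable continuum model of toluene at B3LYP-D3(BJ)/def2-SVP, in electronic energy, moves the barrier, counted from the reactant at its lowest located minimum, by 0.7 kcal/mol: the two values count as about the same. Next, going from the gas phase to the SMD (solvation model based on density) continuum model of toluene at B3LYP-D3(BJ)/def2-SVP, in electronic energy, lowers the barrier, counted from the reactant at its lowest located minimum, by 1.3 kcal/mol. The second solvent needs the same two checks. Going from the gas phase to a conductor-like polarizable continuum model of acetonitrile at B3LYP-D3(BJ)/def2-SVP, in electronic energy, lowers the barrier, counted from the reactant at its lowest located minimum, by 1.3 kcal/mol. Then going from the gas phase to the SMD (solvation model based on density) continuum model of acetonitrile at B3LYP-D3(BJ)/def2-SVP, in electronic energy, lowers the barrier, counted from the reactant at its lowest located minimum, by 2.1 kcal/mol.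

That leaves the question of where the step leads. The step has a reaction energy of 0.9 kcal/mol in electronic energy between the minima at the two ends of the path at B3LYP-D3(BJ)/def2-SVP in the gas phase. The calculation finds a reaction energy of -4.3 kcal/mol in electronic energy between the minima at the two ends of the path at ωB97M-V/def2-TZVP//B3LYP-D3(BJ)/def2-SVP in the gas phase.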